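Start with what is drawn. The dipole `[O-:4][N+:9]#[C:6]C1CC1` carries a cyclopropyl ring on C6, which is joined through N9 to the negatively charged O4. The alkene `N#C/[CH:1]=[CH:8]/Cl` has a cyano group on C1 and a chlorine on C8, placed trans across the double bond. In the product `N#C[C@H:1]1[O:4][N:9]=[C:6](C2CC2)[C@@H:8]1Cl` two bonds are new. C6-C8 forms, and O4-C1 forms. C8-C1 drops to a single bond, and C6-N9 drops to a double bond. At the saddle point the reacting atoms make a ring of five atoms.

From the structures one would expect both new bonds to be made in one step. The forecaster reasoned that the price is the lost pi bonding of both partners and the bending of the linear dipole, and that the forming bonds would pay part of it back. The forecaster thought the cyclopropyl group would add something to the barrier. It reasoned that cyano and chlorine should leave the alkene short of electrons, which should speed the attack of the dipole. The forecaster concluded that the climb should be a moderate one. For the overall energy the forecaster argued that two sigma bonds and a carbon-nitrogen double bond would replace weaker pi bonding, so a large release was expected.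

Before any figure, the convention: energies are given in electronic energy at ωB97M-V/def2-TZVP//B3LYP-D3(BJ)/def2-SVP in the gas phase, unless something else is named, and a barrier is counted from the separated molecules. For this saddle point the calculation gives a 13.1 kcal/mol barrier in electronic energy above the separated molecules at ωB97M-V/def2-TZVP//B3LYP-D3(BJ)/def2-SVP in the gas phase. On the height of the climb, the blind forecast of 12.5 kcal/mol for the barrier in electronic energy above the separated molecules at ωB97M-V/def2-TZVP//B3LYP-D3(BJ)/def2-SVP in the gas phase lies 0.6 kcal/mol under the calculated value and counts as a hit. The ring closure ends with a reaction energy in electronic energy between the separate, relaxed molecules of the two sides at ωB97M-V/def2-TZVP//B3LYP-D3(BJ)/def2-SVP in the gas phase that comes to -44.0 kcal/mol. The blind forecast of -41.0 kcal/mol for the reaction energy in electronic energy between the separate, relaxed molecules of the two sides at ωB97M-V/def2-TZVP//B3LYP-D3(BJ)/def2-SVP in the gas phase lies 3.0 kcal/mol over the calculated value.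

The same saddle point carries other figures too. One question is where the count starts. The two partners can meet in a complex on the way, and from that point one finds an 18.2 kcal/mol barrier in electronic energy above the complex of the two partners at ωB97M-V/def2-TZVP//B3LYP-D3(BJ)/def2-SVP in the gas phase. At the level of the geometries themselves, counted from the complex of the two partners the barrier in electronic energy at B3LYP-D3(BJ)/def2-SVP in the gas phase is 7.8 kcal/mol higher than counted from the separated molecules. One caution: in a basis of this size each partner borrows the other's basis functions once the two are close, which lowers the complex and the transition state by a few kcal/mol against the separated molecules (basis-set superposition).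

The other question is the method applied to the fixed geometries. Side by side, with the saddle point and the minima on both sides kept as optimised at B3LYP-D3(BJ)/def2-SVP, the barrier in electronic energy above the separated molecules in the gas phase comes to 8.2 kcal/mol at B3LYP-D3(BJ)/def2-SVP, 16.5 kcal/mol at M06-2X/def2-TZVP, 8.1 kcal/mol at PBE0-D3(BJ)/def2-SVP, 13.5 kcal/mol at ωB97X-D/6-311+G(d,p) and 13.1 kcal/mol at ωB97M-V/def2-TZVP. Taking the shifts one at a time, set against B3LYP-D3(BJ)/def2-SVP, PBE0-D3(BJ)/def2-SVP//B3LYP-D3(BJ)/def2-SVP moves the barrier, counted from the separated molecules, by 0.1 kcal/mol, which counts as about the same, both in electronic energy in the gas phase. Next, set against B3LYP-D3(BJ)/def2-SVP, ωB97X-D/6-311+G(d,p)//B3LYP-D3(BJ)/def2-SVP raises the barrier, counted from the separated molecules, by 5.3 kcal/mol, both in electronic energy in the gas phase. Finally, set against B3LYP-D3(BJ)/def2-SVP, M06-2X/def2-TZVP//B3LYP-D3(BJ)/def2-SVP raises the barrier, counted from the separated molecules, by 8.3 kcal/mol, both in electronic energy in the gas phase.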